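The bonds to be made and broken can be read from the drawing `C[Si:5](C)(C)[C:8](C1CCC1)=[O:6]>>C[Si:5](C)(C)[O:6][C:8]C1CCC1`: Si5-O6 forms and Si5-C8 breaks. The step drawn here, read from left to right, is a 1,2-shift of silicon from carbon to oxygen in an acylsilane. The reactant has a carbonyl group, with C8 double-bonded to O6. C8 has two further partners: Si5 and one carbon of a cyclobutane ring, a ring of four carbon atoms. Si5 carries three methyl groups, which makes it a trimethylsilyl group on the carbonyl carbon. In the reactant O6 is bonded to C8 alone. Si5 passes from C8 to O6, and C8-O6 drops to a single bond. In the product O6 has two single bonds, one to Si5 and one to C8. C8 has two bonds as drawn, one to O6 and one to the ring carbon, and it bears no hydrogen. The product is a carbene, with a trimethylsilyloxy group and a cyclobutyl group on the carbene carbon. One molecule goes in and one comes out, and the two are isomers. The barriers told here are electronic energies, all at B3LYP-D3(BJ)/def2-SVP; barriers are heights above the reactant at its lowest located minimum; every structure stays as optimised in the gas phase; a solvent model changes the energy alone. For this step the calculation gives a barrier of 37.2 kcal/mol in the gas phase and of 38.1 kcal/mol in a conductor-like polarizable continuum model of toluene; that makes a shift of +0.9 kcal/mol. With 105 steps of this class counted, the median of the shifts is +0.5 kcal/mol, and +0.1 kcal/mol to +0.9 kcal/mol is the span of eight in ten; this step belongs to those counted and lies at the upper edge of that span. If a further step of this class is in question, the barrier in the gas phase plus 0.5 kcal/mol serves as the estimate of the one in the conductor-like model of toluene, the margin being 0.4 kcal/mol, the farthest that the span runs from its median; such a margin leaves the continuum model's own error aside; at 0.4 kcal/mol the margin is over half of the median's 0.5 kcal/mol: the rule says which way the barrier shifts rather than how far. This step's barrier by the rule is 37.2 kcal/mol plus 0.5 kcal/mol, which is 37.7 kcal/mol; computed in the conductor-like model of toluene, the barrier is 38.1 kcal/mol; the gap, 0.4 kcal/mol, lies inside the margin; had nothing been added, 0.9 kcal/mol would lie between the two. B3LYP-D3(BJ)/def2-SVP puts this step's gas-phase barrier too high: on the same geometries ωB97M-V/def2-TZVP gives 30.1 kcal/mol.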